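The bonds to be made and broken can be read off the drawn reaction, `Cl[C:5]1=[CH:4][CH2:3][CH2:1]1>>Cl[C:5]([CH:4]=[CH2:3])=[CH2:1]`. C3-C1 breaks, and no new connection between atoms is made. C3-C4 rises to a double bond. C5-C1 rises to a double bond, and C4-C5 drops to a single bond.

The reactant, `Cl[C:5]1=[CH:4][CH2:3][CH2:1]1`, is a four-membered carbon ring with one double bond and a chlorine atom on one end of that double bond. Walking round the ring from the carbon that bears the chlorine gives C5, C4, C3 and C1, and C1 closes back onto C5. C5 carries no hydrogen, C4 carries one, and C3 and C1 are methylene groups.

The product, `[CH2:3]=[CH:4][C:5](=[CH2:1])Cl`, is an open chain of the same four carbons, and along it they run C1, C5, C4, C3. It is a conjugated diene. C1 and C3 are now the two methylene ends, C5 and C4 are the inner carbons, and the chlorine atom stays on C5. Reactant and product have the same formula, so the step is an isomerisation. No hydrogen changes its carbon, and the carbon-chlorine bond is drawn alike on both sides of the arrow.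

C5 has C4, C1 and the chlorine as neighbours on both sides, and C4 stands between C3 and C5 on both sides. C1 and C3 are the two atoms whose neighbours differ: they part from each other. Counting the bonds between carbons gives four in the reactant and three in the product, while the double bonds go from one to two. Two electron pairs are therefore redrawn: the pair of the ring bond that is lost and the second pair of the ring double bond. Both reappear as the second pairs of the two double bonds of the chain. What remains to ask is how high the barrier to this change is.

Each number in a solvent rests on single points at the gas-phase geometries, in electronic energy at B3LYP-D3(BJ)/def2-SVP, and is set against the gas phase; the barrier is counted from the minimum at the reactant end of the path; up to 0.5 kcal/mol counts as about the same. For this ring opening the calculation gives a barrier of 35.9 kcal/mol in the gas phase. The conductor-like model lowers the barrier by 0.4 kcal/mol in acetonitrile and lowers it by 0.2 kcal/mol in toluene: both count as about the same as in the gas phase. SMD raises the barrier by 0.6 kcal/mol in acetonitrile and raises it by 0.9 kcal/mol in toluene. Between the conductor-like model and SMD the barrier differs most for toluene: by 1.1 kcal/mol, SMD's being the higher. By charge is meant the IAO charge. The labelled atoms are the ring carbons C1, C3, C4 and C5 as drawn, C5 being the one that bears the chlorine; at them C3-C1 breaks, C3-C4 and C5-C1 rise to double bonds, and C4-C5 drops to a single bond. Signs aside, the labelled atoms bear about as much charge at the transition state as at the reactant end of the path. Of every 100 steps computed alike whose labelled atoms bear about as much charge, signs aside, at the transition state, acetonitrile in the conductor-like model lowers the barrier in 54, leaves it about the same in 33 and raises it in 13: this step is one of the 33 with about the same barrier; in SMD acetonitrile raises this step's barrier.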